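How high is the barrier when the substrate meets the cyclohexyl nitrile oxide, and what do the new bonds look like at the transition state?

Look first at the groups in the step as drawn: `[C@H]1(O)[C@H](O)[C@H](O[C@@H]([C@@H]1O)C)O[C@](C)(CC[C@@H]1[C@@]2(C)CCCC([C@@H]2CC[C@]1(O)C)(C)C)[CH:5]=[CH2:8].C1CCCCC1[C:9]#[N+:7][O-:3]>>C[C@@]1(O)CC[C@@H]2[C@@](CCCC2(C)C)(C)[C@H]1CC[C@](O[C@H]1O[C@H](C)[C@H](O)[C@@H](O)[C@@H]1O)(C)[C@@H:5]1[CH2:8][C:9](=[N:7][O:3]1)C1CCCCC1`

In the substrate, C8 is a terminal methylene end, double-bonded to C5. C5 carries one hydrogen and sits next to a carbon with no hydrogen. That carbon bears a methyl group, a carbon chain running to a fused ring system, and an oxygen linking it to a six-membered ring with three hydroxyl groups. In the cyclohexyl nitrile oxide, C9 carries the cyclohexyl ring and is triple-bonded to N7, and N7 is bonded to O3, which bears the negative charge.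

In kind, the step is a cycloaddition of a nitrile oxide to a terminal alkene.

The new bonds are C8-C9 and C5-O3, the C8-C5 double bond falls to a single bond, and the C9-N7 triple bond falls to a double bond. The product holds a new five-membered ring.

The forecaster saw the structures, the changing bonds, the method and what was asked, but no number. The forecaster reasoned that the fully substituted neighbour of C5 would make the two new bonds unequal at the saddle point. It thought the weak inductive pull of the allylic oxygen would add to that. It expected C8-C9 to be the shorter of the two. It reasoned that C5-O3 would be the longer because O3 should form its bond later at a more substituted carbon. The forecaster reasoned that attractive contact between the cyclohexyl ring and the rest of the substrate should lower the transition state. It thought the hydroxyl groups might also stabilise O3. It judged that these attractive effects should outweigh the cost of the fully substituted neighbour. The energies and geometries were taken from a neural network potential named OrbMol v2. The potential mimics ωB97M-V with def2-TZVPD. Geometries and energies both include a correction from a small network taught on similar steps at the potential's target DFT level.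

Now to the optimised transition state, which has 2.12 Å for C8-C9 and 2.34 Å for C5-O3 in the transition state. The forecast of 2.21 Å for C8-C9 lay 0.09 Å too long. The guess of 2.40 Å for C5-O3 ended up 0.06 Å too long.

What about the bond orders? GFN2-xTB provided the Wiberg bond orders and the charges. The two new bonds show a C8-C9 bond order of 0.28 at the saddle point and a C5-O3 bond order of 0.18. Beside them stand a C8-C5 bond order of 1.68, a C9-N7 bond order of 2.11 and an N7-O3 bond order of 1.34.

Which partner gives up electrons? The substrate has given up electron density at the transition state, and the cyclohexyl nitrile oxide has taken up electron density at the transition state.

Now the height.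

Numbers mean gas-phase electronic energy, counted from the separated molecules. The calculation shows an activation barrier of 7.0 kcal/mol. The blind forecast of 10.0 kcal/mol for the barrier ended up 3.0 kcal/mol too high. A single starting conformer stands behind the barrier.

Where does the step end? The two sides of the drawn step differ by an energy change of -55.7 kcal/mol, between the separate, relaxed molecules of both sides. The drawing leaves out a hydrogen bond from a hydroxyl hydrogen of the substrate to O3, present at the start.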